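The forecaster had before it the two drawn reactants, the drawn product, the list of bonds that change and the setting in which a barrier was wanted. It had no geometry, no energy and no orbital of the calculation. What the drawings give is this: partner A is `C=C[C:3](=[O:6])[CH:4]=[CH2:7]`, which bears C3, C4, O6 and C7, and partner B is `C[C:1]1=[CH:8]C1`, which bears C1 and C8. The whole step reads `C=C[C:3]([CH:4]=[CH2:7])=[O:6].C[C:1]1=[CH:8]C1>>C=C[C:3]1=[CH:4][CH2:7][C@H:8]2C[C@@:1]2(C)[O:6]1`. In the product a ring of six atoms holds O6, C3, C4, C7, C8 and C1, and the three-membered ring of partner B stays joined to it along C8-C1. Two new bonds are needed. C7-C8 forms between two carbon atoms, and O6-C1 forms between the carbonyl oxygen and the ring carbon that bears the methyl group. Within partner A, C4-C3 rises to a double bond, while C7-C4 drops to a single bond and C3-O6 drops to a single bond. In partner B, C8-C1 drops to a single bond.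

From these drawings the forecaster reasoned that the double bond of the small ring should be an unusually willing partner, so that the barrier should be low for an addition of this kind. The forecaster argued that the polarity of the two molecules should let the carbon-carbon bond run ahead. It reasoned that the carbon-oxygen bond should trail, because such bonds would close later in additions of this type and because the methyl group on C1 would hamper close approach. The two forming distances were therefore expected to differ, with the carbon-oxygen contact expected to be the longer one. The forecaster held that the making of two new single bonds and the relief of the small ring should push the reaction strongly forward, so that the transition state should lie early on the path.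

The calculation locates an endo transition state in which the reacting atoms form a ring of six, with a single imaginary frequency of 366i cm-1. On the course of the path, along the path the bonds change in one stage, and along the path C7-C8 changes before O6-C1. The saddle point shows 2.14 Å for C7-C8 and 2.35 Å for O6-C1 at the transition state. These contacts may be set beside the finished bonds, for which the calculation gives a C7-C8 distance of 1.52 Å at the product end of the path and an O6-C1 distance of 1.41 Å.

How far has each bond come at the saddle point? A word on the quantities used: the bond orders are of Wiberg's kind, in the IAO basis and the charges are IAO charges, at B3LYP-D3(BJ)/def2-SVP. By this count the bond order of O6-C1 at the transition state, 0.17, is smaller than that of C7-C8, 0.36. Expressed as progress, C7-C8 stands at 35% of its change in bond order at the transition state, and O6-C1 stands at 18% of its change in bond order. For the pair, the two forming bonds have made 26% of their change in bond order on average. The imaginary mode has the same two bonds in it: C7-C8 makes up 75% of the stretching of the two forming bonds in the imaginary mode. On the direction in which charge moves, partner A has taken up 0.16 e of charge at the transition state. The frontier orbitals can be put beside this, since the gap from the HOMO of partner A to the LUMO of partner B at B3LYP-D3(BJ)/def2-SVP, 7.5 eV, is larger than the gap from the HOMO of partner B to the LUMO of partner A at B3LYP-D3(BJ)/def2-SVP, 4.2 eV.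

The energies need their convention: barriers are counted from the complex of the two partners; unless something else is named they are given in electronic energy, in the gas phase, at ωB97M-V/def2-TZVP//B3LYP-D3(BJ)/def2-SVP. The calculation gives a barrier of 13.6 kcal/mol in electronic energy above the complex of the two partners at ωB97M-V/def2-TZVP//B3LYP-D3(BJ)/def2-SVP in the gas phase. Across the whole step it gives a reaction energy of -52.2 kcal/mol in electronic energy between the minima at the two ends of the path at ωB97M-V/def2-TZVP//B3LYP-D3(BJ)/def2-SVP in the gas phase. A second starting point, the separated molecules, allows the climb to be taken apart: the 8.9 kcal/mol of electronic energy to distort partner A, the 8.1 kcal/mol of electronic energy to distort partner B and the electronic interaction energy of -13.6 kcal/mol between them add up to the barrier of 3.4 kcal/mol in electronic energy above the separated molecules at B3LYP-D3(BJ)/def2-SVP in the gas phase. Between the two partners, the electronic distortion energy of partner A at B3LYP-D3(BJ)/def2-SVP in the gas phase, 8.9 kcal/mol, and that of partner B, 8.1 kcal/mol, are about the same.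

The verdicts can now be taken item by item. On the carbon-carbon contact, the blind forecast of 2.15 Å for C7-C8 at the transition state came out 0.01 Å too long, which counts as a hit. On the carbon-oxygen contact, the forecast of 2.45 Å for O6-C1 came out 0.10 Å too long, which counts as a hit. On the place of the saddle point along the path, the blind forecast that the transition state would be early holds: this is an early transition state. On the height of the climb, the blind forecast of 15.0 kcal/mol for the barrier in electronic energy above the complex of the two partners at ωB97M-V/def2-TZVP//B3LYP-D3(BJ)/def2-SVP in the gas phase came out 1.4 kcal/mol too high, which counts as a hit.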